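A forecaster working from the drawing alone has the structures, the list of bonds that change, the level of theory and the medium, and it has no number from the calculation: no energy, no distance, no bond order. The reaction it looks at is `C[Se@:2](=[O:1])[C:8](C)(CCC(F)(F)F)[CH3:6]>>C[Se:2][OH:1].C[C:8](CCC(F)(F)F)=[CH2:6]`. The step drawn here, read from left to right, is a selenoxide syn elimination. Reading the drawing atom by atom, Se2 carries a methyl group, the doubly bonded oxygen O1 and the quaternary carbon C8. C8 in turn bears two methyl groups and a chain that ends in a trifluoromethyl group. C6 is the carbon of one of those methyl groups, and H6 is one of its hydrogens. On going from left to right, H6-O1 forms, H6-C6 breaks and C8-Se2 breaks, while C6-C8 rises to a double bond and O1-Se2 drops to a single bond. The products are thus the alkene `[CH2:6]=[C:8](C)CCC(F)(F)F` and the small selenium compound `C[Se]O`, which now carries H6 on its oxygen.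

The forecaster reasoned from the substitution pattern. It reasoned that the carbon-selenium bond at the quaternary carbon C8 would be weak and willing to stretch. Positive character developing at this tertiary center should also lower the barrier. The forecaster argued that the hydrogen would still have to leave a methyl carbon, with no activation beyond the selenium two bonds away. The trifluoromethyl group was thought to be remote from the reacting atoms, with only a small inductive effect. The forecaster concluded that a figure for the barrier should rest on these opposing effects. For the geometry, the hydrogen would stand roughly midway between C6 and O1. The forecaster expected a stretched H6-C6 bond, and it expected H6-O1 to stay appreciably longer than in the product. The forecaster also expected a reaction that releases energy, and it concluded that the transition state should be central.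

The calculation now takes over. As a convention for the energies, the level is ωB97M-V/def2-TZVP//B3LYP-D3(BJ)/def2-SVP in the gas phase, the energies are given in electronic energy and a barrier is counted from the reactant at its lowest located minimum, unless something else is named. On its way from reactant to products the step has to pass a barrier of 25.7 kcal/mol above the reactant at its lowest located minimum, in electronic energy at ωB97M-V/def2-TZVP//B3LYP-D3(BJ)/def2-SVP in the gas phase. The blind forecast of 19.0 kcal/mol for the barrier in electronic energy above the reactant at its lowest located minimum at ωB97M-V/def2-TZVP//B3LYP-D3(BJ)/def2-SVP in the gas phase was 6.7 kcal/mol too low. The energy balance of the whole step stands at a reaction energy of 2.3 kcal/mol between the separate, relaxed molecules of the two sides, in electronic energy at ωB97M-V/def2-TZVP//B3LYP-D3(BJ)/def2-SVP in the gas phase.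

Next comes the geometry, starting with the carbon that gives up the hydrogen. The path opens with an H6-C6 distance of 1.10 Å at the reactant end of the path. The saddle point has an H6-C6 distance of 1.29 Å at the transition state. The forecast of 1.30 Å for H6-C6 was 0.01 Å too long, which counts as a hit. On the oxygen side the same optimised structure has an H6-O1 distance of 1.33 Å. The forecast of 1.40 Å for H6-O1 was 0.07 Å too long, which counts as a hit. The path closes with an H6-O1 distance of 0.98 Å at the product end of the path. For the bond to selenium, the path opens with a C8-Se2 distance of 2.05 Å at the reactant end of the path, and the saddle point has a C8-Se2 distance of 2.57 Å at the transition state. The four atoms H6, C6, C8 and Se2 define a dihedral, and the computed structure has an angle H6-C6-C8-Se2 of 10° at the transition state.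

Lengths alone leave open how far each bond has come, and the electron distribution speaks to that. Here bond orders are Wiberg bond orders in the IAO basis and charges are IAO charges, at B3LYP-D3(BJ)/def2-SVP. The hydrogen in transit is held by an H6-C6 bond order of 0.54 at the transition state and an H6-O1 bond order of 0.36. On the heavy-atom side, the bond order of C8-Se2 at the transition state, 0.40, is smaller than that of H6-C6, 0.54. The carbon-carbon bond of the coming alkene shows a C6-C8 bond order of 1.30 at the transition state. Selenium enters with 1.04 e on Se2 at the reactant end of the path and reaches 0.66 e on Se2 at the transition state. Its oxygen partner enters with -0.88 e on O1 at the reactant end of the path and reaches -0.73 e on O1 at the transition state.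

Expressed as progress, H6-C6 stands at 45% of its change in bond order, and H6-O1 stands at 43% of its change in bond order. For the remaining bond, C8-Se2 stands at 50% of its change in bond order. On average the three forming and breaking bonds stand at 46% of their change in bond order. The step as a whole has a synchronicity of 0.95 at the transition state. Along the path the bonds change in one stage. On where the saddle point lies between the two ends, the blind forecast that the transition state would be central holds: the transition state is central.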